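What sits at the reacting atoms? You can read that off the drawing: `COC(=O)c1ccc([C:2]2=[CH:6][C@@H:9]3O[C@H:8]2[CH:4]=[CH:5]3)cc1>>COC(=O)c1ccc(-[c:2]2[cH:6][cH:9]o[cH:8]2)cc1.[CH:5]#[CH:4]`. As drawn, from left to right, this step is a retro-Diels-Alder loss of an alkyne from a 7-oxanorbornadiene to a furan. Start on the left, with the one molecule you are given, `COC(=O)c1ccc([C:2]2=[CH:6][C@H:9]3[CH:5]=[CH:4][C@@H:8]2O3)cc1`. Its bicycle has C8 and C9 as bridgeheads, each carrying one hydrogen and joined to the bridging oxygen. The bicycle holds two carbon-carbon double bonds, C6-C2 and C4-C5. Which group do you look at? C2 carries a benzene ring, and that ring bears a methyl ester at its para position. One bridgehead, C8, stands next to this substituted carbon; the other, C9, stands next to C6, which carries a hydrogen. C4 and C5 carry one hydrogen each. What stands on the right? Two molecules: `COC(=O)c1ccc(-[c:2]2[cH:6][cH:9]o[cH:8]2)cc1`, a furan built from C2, C6, C9, C8 and the oxygen, with the aryl group on C2, and the alkyne `[CH:5]#[CH:4]`, built from C4 and C5. Which bonds are gone? Two break: C9-C5 and C8-C4. Which are new? No pair of atoms that stands apart on the left is bonded on the right; what is new lies in the orders of bonds already there. Write the furan with alternating double bonds, and C9-C6 rises to a double bond, C2-C8 rises to a double bond and C6-C2 drops to a single bond. C4-C5, double on the left, is a triple bond on the right. A single level serves throughout, B3LYP-D3(BJ)/def2-SVP in the gas phase, for geometries and harmonic frequencies too; both reaction energies are differences between the separate, relaxed molecules of the two sides, product side less reactant side; the class is one in which one molecule becomes two. For this step the calculation gives a reaction energy of 15.2 kcal/mol in electronic energy and of 11.1 kcal/mol with zero-point energy: its correction is -4.1 kcal/mol. Every vibration keeps some energy even at absolute zero, its zero-point energy; two molecules made from one have fewer vibrations together than the one had. Class aside, over 8,144 computed steps in which one molecule becomes two, none larger than 24 non-hydrogen atoms, the corrections centre on a median of -3.8 kcal/mol, with four in five between -5.0 kcal/mol and -2.4 kcal/mol; for a step whose class is not counted, that gives: electronic reaction energy less 3.8 kcal/mol, margin 1.4 kcal/mol. In this class by itself 242 steps are counted: a median correction of -3.8 kcal/mol, with four in five from -4.4 kcal/mol to -3.0 kcal/mol; this step's own correction lies inside that range. With the class known, take 3.8 kcal/mol off a further step's electronic reaction energy to get the one with zero-point energy, with a margin of 0.8 kcal/mol, as far as that range reaches from the median; the margins told here describe the correction's spread, not the reaction energy's accuracy. Worked on this step, the rule by the count of molecules gives 11.4 kcal/mol; computed: 11.1 kcal/mol; 0.3 kcal/mol apart, inside the count's margin of 1.4 kcal/mol. With the class's median instead, 15.2 kcal/mol less 3.8 kcal/mol makes 11.4 kcal/mol, 0.3 kcal/mol away from the computed 11.1 kcal/mol, inside the class's margin of 0.8 kcal/mol; here the two rules come equally near.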